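The step as drawn is `N[N:4]1[CH:5]=[N:3]C[CH2:6]1>>N/[N:4]=[CH:5]/[N:3]1C[CH2:6]1`. In this step, as in every member of its class, a carbon-nitrogen bond forms, a carbon-nitrogen bond breaks, a carbon-nitrogen single bond becomes a double bond and a carbon-nitrogen double bond becomes a single bond; the members are steps that start from one molecule, all from a public data set and recomputed here. Of a structure only the changing bonds, and which of them have an atom in common, decide on membership; 9 non-hydrogen atoms is the largest member's size.

An amino group sits on N4, and it is the one substituent on the reactant's five-membered ring. That ring runs N4, C5, N3, an unlabelled methylene carbon, C6, and back to N4. N4 carries no hydrogen: its three bonds go to the amino nitrogen, to C5 and to C6. Next to it stands C5, a ring carbon with one hydrogen, joined to N4 by a single bond and to N3 by a double bond. N3 carries neither hydrogen nor substituent, and its other ring neighbour is the unlabelled methylene carbon. C6 is a methylene carbon, bonded to N4 and to that same unlabelled carbon. In the step, C6-N4 breaks and C6-N3 forms. N4-C5 rises to a double bond, and C5-N3 drops to a single bond. At the saddle point, C6, N3, C5 and N4 form a ring of four atoms. The product has a new three-membered ring of N3, C6 and the unlabelled methylene carbon. Outside that ring, N3 now bears C5, and C5 holds its hydrogen and a double bond to N4, which bears the amino group.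

B3LYP-D3(BJ)/def2-SVP, gas phase, for energies, geometries and harmonic frequencies alike; in this class one molecule passes through the saddle point, and both barriers count from the minimum at the reactant end of the path. The zero-point energy is the vibrational energy left at absolute zero; the saddle point's share less the starting point's is added to the electronic barrier. For this step the calculation gives 69.9 kcal/mol in electronic energy and 66.5 kcal/mol with zero-point energy: its correction is -3.4 kcal/mol. 76 of this class's steps give a median correction of -2.2 kcal/mol; their middle four fifths span -3.1 kcal/mol to -1.5 kcal/mol; the step told here lies under that range. For a further step of the class: its electronic barrier less 2.2 kcal/mol, margin 0.9 kcal/mol: enough in at least four of five counted steps. Here: 67.7 kcal/mol with the median correction, 66.5 kcal/mol by the calculation: 1.2 kcal/mol apart, outside the margin.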